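Which bonds have to be made in this step, and what can be said of its barrier?

The bonds to be made and changed can be read from the labelled reaction: `O=c1o[cH:9][cH:7][cH:2][c:8]1C(F)(F)F.c1coc([C:3]#[CH:6])n1>>O=C1O[C@@H:9]2[CH:7]=[CH:2][C@@:8]1(C(F)(F)F)[CH:6]=[C:3]2c1ncco1`. As drawn, from left to right, this step is a Diels-Alder reaction of a 2-pyrone with an alkyne.

Two bonds form, C8-C6 and C9-C3, and no bond breaks. The pyrone is a six-membered ring of five carbons and one oxygen, with a carbonyl carbon bonded to that ring oxygen. C9 carries a hydrogen and is bonded to the ring oxygen on its other side. C8 carries the trifluoromethyl group and is bonded to the carbonyl carbon. C7 and C2 link C9 to C8, and each carries one hydrogen. The alkyne is terminal: C6 carries a hydrogen, and C3 carries an oxazole ring, attached through the ring carbon that stands between the ring nitrogen and the ring oxygen.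

In the product, C2-C7 rises to a double bond, while C8-C2 and C7-C9 each drop to a single bond. C6-C3, a triple bond in the alkyne, is a double bond in the product. C8 and C9 are then joined by three bridges of two atoms each: the carbonyl carbon with the oxygen, C2-C7, and C6-C3.

Every barrier here is an electronic energy at B3LYP-D3(BJ)/def2-SVP; no structure was relaxed in a solvent model: each such model acts on the gas-phase geometries as they are; the zero of every barrier is the separated molecules. For this step a barrier of 13.5 kcal/mol in the gas phase stands beside one of 17.4 kcal/mol in a conductor-like polarizable continuum model of acetonitrile; that makes a shift of +3.9 kcal/mol. Looking at all 389 counted steps of this class, this change of medium moves the barrier by +1.3 kcal/mol in the median; +0.4 kcal/mol to +2.2 kcal/mol covers eight of ten steps; this step, itself counted, lies above that span. Should a further step of the class come up, the barrier in the conductor-like model of acetonitrile is estimated as the one in the gas phase plus 1.3 kcal/mol, in most cases within 0.9 kcal/mol, the span's greatest distance from the median; the margin tells how well the one medium's barrier can stand in for the other's, nothing on the continuum model's accuracy; at 0.9 kcal/mol the margin is over half of the median's 1.3 kcal/mol: the rule says which way the barrier shifts rather than how far. Worked through for this step, 13.5 kcal/mol plus 1.3 kcal/mol equals 14.8 kcal/mol; the barrier computed in the conductor-like model of acetonitrile is 17.4 kcal/mol; the gap, 2.6 kcal/mol, lies outside the margin; without the 1.3 kcal/mol of the rule the gap is 3.9 kcal/mol.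

How often such an estimate holds was counted on some computed cases of the class; for further cases it may hold less often.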